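`[CH2:6]=[O+:1][O-:3].CO[C:9]1=[CH:4]CCC1=O`

The bonds to be made are C6-C9 and O3-C4, in the reaction `[CH2:6]=[O+:1][O-:3].CO[C:9]1=[CH:4]CCC1=O>>CO[C@@:9]12C(=O)CC[C@@H:4]1[O:3][O:1][CH2:6]2`. As drawn, from left to right, this step is a 1,3-dipolar cycloaddition of a carbonyl oxide to an alkene. In the carbonyl oxide `[CH2:6]=[O+:1][O-:3]`, C6 is the methylene carbon, O1 is the middle atom with the formal positive charge, and O3 is the terminal oxygen with the formal negative charge. In the alkene `CO[C:9]1=[CH:4]CCC1=O`, C9 and C4 are the two carbons of the double bond in a five-membered ring. C9 carries the methoxy group and is also joined to the carbonyl carbon of the ring, while C4 carries one hydrogen and is joined to a ring methylene carbon. As drawn, C6-O1 drops to a single bond, and C9-C4 drops to a single bond as well.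

The product as drawn has two five-membered rings that share one bond. In it, C9 is bound to C6, C4, the methoxy oxygen and the carbonyl carbon, while C4 is bound to O3, C9, a ring methylene carbon and one hydrogen. The formal charges on O1 and O3 are gone. The drawing gives the connections at the two ends and leaves the path between them open.

For that path, energies are given in electronic energy at B3LYP-D3(BJ)/def2-SVP in the gas phase, unless something else is named, and a barrier is counted from the complex of the two partners. The bond orders are of Wiberg's kind, in the IAO basis. Where does the transition state lie? The transition state lies at 29% of the stretch of the path in which the bonds change. The atoms to look at there are C6 and C9, then O3 and C4: at 29% of the stretch of the path in which the bonds change the electronic energy at B3LYP-D3(BJ)/def2-SVP in the gas phase is 2.2 kcal/mol above the complex of the two partners, with C6-C9 at 2.45 Å (bond order 0.18), O3-C4 at 2.20 Å (0.26). How high is the barrier to joining C6 to C9 and O3 to C4? The climb comes out as a 2.2 kcal/mol barrier in electronic energy above the complex of the two partners at B3LYP-D3(BJ)/def2-SVP in the gas phase. Beside it stands a 3.9 kcal/mol barrier in electronic energy above the complex of the two partners at ωB97M-V/def2-TZVP//B3LYP-D3(BJ)/def2-SVP in the gas phase. How far have the bond changes at C6, C9, O3 and C4 come at the transition state? Judged by how far the bond changes have come at the transition state, 21% on average (under 40% early, over 60% late), the transition state is early; the per cent of the stretch says where it lies on the way, which is another measure. The optimised transition state is endo: the rest of the ring that holds C9 and C4 points to the side of O1. The path runs in one stage.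

Next come the same atoms, C6 with C9 and O3 with C4: at 73% of the stretch of the path in which the bonds change the electronic energy at B3LYP-D3(BJ)/def2-SVP in the gas phase is 17.6 kcal/mol below the complex of the two partners, with C6-C9 at 2.01 Å (bond order 0.62), O3-C4 at 1.67 Å (0.79). The point at 73% of that stretch is not the path's end: its energy stands 31.4 kcal/mol above the minimum at the product end of the path. The step has a -49.0 kcal/mol reaction energy in electronic energy between the minima at the two ends of the path at B3LYP-D3(BJ)/def2-SVP in the gas phase.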